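`CC(C)/[CH:5]=[S+:3]/[O-:4].C[C:8](C)=[CH:1]C(F)(F)F>>CC(C)[C@H:5]1[S:3][O:4][C@H:1](C(F)(F)F)[C:8]1(C)C`

`CC(C)/[CH:5]=[S+:3]/[O-:4].C[C:8](C)=[CH:1]C=O>>CC(C)[C@@H:5]1[S:3][O:4][C@@H:1](C=O)[C:8]1(C)C`

As drawn, from left to right, either reaction is a 1,3-dipolar cycloaddition of a sulfine (a thiocarbonyl oxide) to an alkene.

The one change between the trifluoromethyl member and the formyl member is the group on C1: a carbon bearing three fluorines in the one, a carbon doubly bonded to oxygen and bearing a hydrogen in the other. The sulfine is the same molecule in both. Its carbon C5 carries an isopropyl group and a hydrogen and is doubly bonded to S3; S3, with a formal positive charge, is bonded to O4, with a formal negative charge. In each alkene, C8 carries two methyl groups and is doubly bonded to C1, which carries a hydrogen beside the changed group. Two bonds form in both reactions: C5-C8 joins the sulfine carbon to the dimethyl end of the alkene, and O4-C1 joins the sulfine oxygen to its other end. C5-S3 drops to a single bond, and C8-C1 drops to a single bond. The changed group stands directly on a reacting atom, at one end of the new bond O4-C1. Each product is an uncharged, saturated five-membered ring of C5, S3, O4, C1 and C8, with the changed group as a substituent on C1.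

The kind of energy and the medium stay the same throughout: electronic energy, in the gas phase; the energies at both levels rest on the geometries optimised at B3LYP-D3(BJ)/def2-SVP; the two barriers have the same kind of zero: the separated molecules; a gap is called only where it is larger than 1.0 kcal/mol. The barriers at B3LYP-D3(BJ)/def2-SVP are 10.7 kcal/mol for the trifluoromethyl member and 10.7 kcal/mol for the formyl member, alike to the tenth and so too close to call. The trifluoromethyl member comes to a barrier of 22.1 kcal/mol at B3LYP-D3(BJ)/def2-TZVP, the formyl member to one of 20.9 kcal/mol; the formyl member's is the lower by 1.2 kcal/mol. The change from B3LYP-D3(BJ)/def2-SVP to B3LYP-D3(BJ)/def2-TZVP moves the trifluoromethyl member's barrier by +11.4 kcal/mol and the formyl member's by +10.2 kcal/mol; the formyl member's barrier less the trifluoromethyl member's makes a gap of 0.0 kcal/mol before the change and of -1.2 kcal/mol after, a move of 1.2 kcal/mol. Across 436 counted pairs of 356 reactions in this class, a gap moves by 0.9 kcal/mol in the median where a barrier moves by 9.1 kcal/mol (sizes alone), and by 1.5 kcal/mol or less in eight pairs of ten; the order that is called at B3LYP-D3(BJ)/def2-SVP, in 297 pairs, stands at B3LYP-D3(BJ)/def2-TZVP in 243, is turned round in none and is too close to call in 54; the count takes in this pair too. Should a further pair of this class come up, the gap at B3LYP-D3(BJ)/def2-TZVP is usually found within 1.5 kcal/mol of the gap at B3LYP-D3(BJ)/def2-SVP; against a gap's 0.9 kcal/mol, a barrier's own median move is 9.1 kcal/mol: twice as much or more; what is counted is what the change of level does to a pair's gap, not the error of either level. With 1.2 kcal/mol, the move of this pair's gap lies within the allowance of 1.5 kcal/mol; and an order that cannot be called at B3LYP-D3(BJ)/def2-SVP is called at B3LYP-D3(BJ)/def2-TZVP: the lower barrier is the formyl member's.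

How often such an estimate holds was counted on some computed cases of the class; for further cases it may hold less often.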